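Start with the groups around the reacting atoms in `C/C=[C:7](N)\[C:6](=[CH:1]\C)[NH2:9]>>C/C=[C:7](/N)[CH:1](C)[C-:6]=[NH2+:9]`: an amino group on C7, the amino nitrogen N9 on C6, and a hydrogen and a methyl group on C1. A carbon-carbon bond forms, a carbon-carbon bond breaks, a carbon-nitrogen single bond becomes a double bond and a carbon-carbon double bond becomes a single bond: this pattern the step shares with the other members of its class, steps that start from one molecule, all from a public data set, all recomputed at one level. In the steps of one class the same bonds change and the same ones share an atom; the members have at most 10 non-hydrogen atoms. The reactant is an open chain of six carbons with two carbon-carbon double bonds, and its two inner carbons, C7 and C6, are joined by a single bond. The connectivity is the same on both sides of that bond: each inner carbon bears an amino group and is double-bonded to a carbon that holds one hydrogen and one methyl group. On the C6 side that outer carbon is C1; on the C7 side it carries no label. C7 changes its partner in this step: C7-C1 forms and C7-C6 breaks. At the saddle point C7, C1 and C6 form a three-membered ring, and N9 lies outside it. C6-N9 rises to a double bond, and C6-C1 drops to a single bond. In the product, C1 bears C7, C6, its methyl group and one hydrogen. C6 has two neighbours, C1 and N9, and carries a formal negative charge, while N9, with its two hydrogens, carries a formal positive charge. In this class one molecule passes through the saddle point; its barriers here are measured from the minimum at the reactant end of the path, at B3LYP-D3(BJ)/def2-SVP, on that level's own geometries and harmonic frequencies, the gas ideal at 1 atm, 298.15 K. To reach a free energy of activation the electronic barrier is corrected for zero-point energy, for thermal enthalpy and, through minus the temperature times its change, for entropy. -1.3 kcal/mol: that is the correction of this step, whose barrier is 66.0 kcal/mol in electronic energy and 64.7 kcal/mol in free energy. Counted over 110 of the class's steps, the correction has a median of -1.6 kcal/mol; the middle four fifths reach from -2.5 kcal/mol to -0.8 kcal/mol; the step told here lies inside that range. For a further step of the class: its electronic barrier less 1.6 kcal/mol, margin 0.9 kcal/mol: enough in at least four of five counted steps. On this step the rule predicts 64.4 kcal/mol, the calculation finds 64.7 kcal/mol, 0.3 kcal/mol away, inside the margin.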